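`CC(C)O[C:8](=[O:3])[CH:1]=[C:6]=[O:7].C[C:10](C(F)F)=[O:5]`

The question is how high the barrier of this step stands and what that figure means once the kind of energy and the starting point are named.

C8 is the carbonyl carbon of an isopropyl ester group, with O3 as its carbonyl oxygen, and it is joined to C1. C1 is bonded to the ketene carbon C6, which bears O7. In the partner, C10 is a ketone carbon that carries a methyl group and a difluoromethyl group, with O5 as its carbonyl oxygen. The step as drawn is `CC(C)O[C:8](=[O:3])[CH:1]=[C:6]=[O:7].C[C:10](C(F)F)=[O:5]>>CC(C)O[C:8]1=[CH:1][C:6](=[O:7])[O:5][C@@:10](C)(C(F)F)[O:3]1`. The step drawn here, read from left to right, is a [4+2] cycloaddition of an alpha-oxoketene with a carbonyl compound to a 1,3-dioxin-4-one. Bonds O3-C10 and C6-O5 form. C10-O5, O3-C8 and C1-C6 each drop to a single bond, while C8-C1 rises to a double bond.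

The forecaster reasoned that C6 would be highly electrophilic. It reasoned that the difluoromethyl group would make C10 more electrophilic but would also make O5 a weaker nucleophile. It expected these two effects to roughly offset. The forecaster expected a barrier somewhat above that of a plain ketone. The forecaster reasoned that two carbon-oxygen pi bonds would be traded for two carbon-oxygen sigma bonds. It concluded that the step should be downhill in electronic energy.

Now the number itself. Unless something else is named, an energy here is an electronic energy at ωB97M-V/def2-TZVP on geometries from B3LYP-D3(BJ)/def2-SVP in the gas phase, and a barrier is counted from the separated molecules. The calculation gives a barrier of 5.6 kcal/mol in electronic energy above the separated molecules at ωB97M-V/def2-TZVP//B3LYP-D3(BJ)/def2-SVP in the gas phase. On the height of this climb, the blind forecast of 14.0 kcal/mol for the barrier in electronic energy above the separated molecules at ωB97M-V/def2-TZVP//B3LYP-D3(BJ)/def2-SVP in the gas phase came out 8.4 kcal/mol too high.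

The kinds of energy come one by one. Zero-point energy brings a barrier of 7.3 kcal/mol in electronic energy with zero-point energy above the separated molecules at ωB97M-V/def2-TZVP//B3LYP-D3(BJ)/def2-SVP in the gas phase. Next comes a barrier of 6.6 kcal/mol in enthalpy above the separated molecules at ωB97M-V/def2-TZVP//B3LYP-D3(BJ)/def2-SVP in the gas phase. The same saddle point then shows a barrier of 21.5 kcal/mol in free energy (harmonic, 1 atm) above the separated molecules at ωB97M-V/def2-TZVP//B3LYP-D3(BJ)/def2-SVP in the gas phase. The treatment of low modes after Grimme gives each vibration an entropy between that of a harmonic oscillator and that of a free rotor, closer to the rotor the softer the vibration, and it leaves zero-point energy and enthalpy harmonic. That treatment yields a barrier of 21.9 kcal/mol in free energy (low modes after Grimme, 1 atm) above the separated molecules at ωB97M-V/def2-TZVP//B3LYP-D3(BJ)/def2-SVP in the gas phase. The standard state is the remaining choice. The harmonic treatment now yields a barrier of 19.6 kcal/mol in free energy (harmonic, 1 M) above the separated molecules at ωB97M-V/def2-TZVP//B3LYP-D3(BJ)/def2-SVP in the gas phase. The low-mode treatment yields a barrier of 20.0 kcal/mol in free energy (low modes after Grimme, 1 M) above the separated molecules at ωB97M-V/def2-TZVP//B3LYP-D3(BJ)/def2-SVP in the gas phase.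

So far every count has begun at the separated molecules. The other starting point is the complex of the two partners. From it the calculation reaches a barrier of 11.4 kcal/mol in electronic energy above the complex of the two partners at ωB97M-V/def2-TZVP//B3LYP-D3(BJ)/def2-SVP in the gas phase. The free-energy counterpart is a barrier of 15.7 kcal/mol in free energy (harmonic, 1 atm) above the complex of the two partners at ωB97M-V/def2-TZVP//B3LYP-D3(BJ)/def2-SVP in the gas phase. The gap between the two zeros has its own figure. Counted from the complex of the two partners the barrier in electronic energy at B3LYP-D3(BJ)/def2-SVP in the gas phase is 7.7 kcal/mol higher than counted from the separated molecules. The depth of the complex is no sharp number here: in a double-zeta basis close partners borrow each other's basis functions, and that lowers both the complex and the transition state by a few kcal/mol against the separated molecules.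

The last question is where the step leads. The step has a -13.2 kcal/mol reaction energy in electronic energy between the minima at the two ends of the path at B3LYP-D3(BJ)/def2-SVP in the gas phase. It also has a -12.5 kcal/mol reaction energy in electronic energy between the minima at the two ends of the path at ωB97M-V/def2-TZVP//B3LYP-D3(BJ)/def2-SVP in the gas phase. The calculation adds a -18.5 kcal/mol reaction energy in electronic energy between the separate, relaxed molecules of the two sides at ωB97M-V/def2-TZVP//B3LYP-D3(BJ)/def2-SVP in the gas phase. The blind forecast of -16.0 kcal/mol for the reaction energy in electronic energy between the separate, relaxed molecules of the two sides at ωB97M-V/def2-TZVP//B3LYP-D3(BJ)/def2-SVP in the gas phase came out 2.5 kcal/mol too high.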